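In `C[N-:6][N+:1]#[C:4]c1ccc(F)cc1.C=[C:9]=[CH2:5]>>C=[C:9]1[N:6](C)[N:1]=[C:4](c2ccc(F)cc2)[CH2:5]1` the bonds to be made are C4-C5 and N6-C9, while C4-N1 drops to a double bond and C5-C9 drops to a single bond. The step drawn here, read from left to right, is a 1,3-dipolar cycloaddition of a nitrile imine to an alkene. The nitrile imine `C[N-:6][N+:1]#[C:4]c1ccc(F)cc1` is built on the chain N6, N1, C4. N6 carries a methyl group and the formal negative charge. N1 carries the formal positive charge and has no substituent; a single bond joins it to N6 and a triple bond joins it to C4. C4 carries a phenyl ring, and that ring has a fluorine atom para to the point of attachment. The partner `C=[C:9]=[CH2:5]` is allene, the parent compound, with three carbons in a row joined by two double bonds. C9 is the central carbon and bears no hydrogen. C5 is one of the two methylene ends. The other methylene end has no label, and its double bond to C9 stands unchanged on both sides of the reaction as drawn. Of the two double bonds of allene, C5-C9 is therefore the one that reacts. Its methylene end C5 is bonded to the carbon of the nitrile imine, and its central carbon C9 to the methylated nitrogen. New in the product `C=[C:9]1[CH2:5][C:4](c2ccc(F)cc2)=[N:1][N:6]1C` is a five-membered ring of N6, N1, C4, C5 and C9. The ring holds a carbon-nitrogen double bond between C4 and N1, C5 is now a ring methylene, C9 bears an exocyclic methylene, and the formal charges are gone. Counted from the separated molecules: electronic energies, gas phase, geometries from B3LYP-D3(BJ)/def2-SVP throughout. 9.8 kcal/mol at M06-2X/def2-TZVP, 8.5 kcal/mol at ωB97M-V/def2-TZVP: this step's barrier moves by -1.3 kcal/mol between the two. In its class, 173 steps computed alike, the same change comes to -1.2 kcal/mol in the median and to between -1.7 kcal/mol and -0.7 kcal/mol in eight of ten: this step lies inside that span. Add the class's median to a barrier at M06-2X/def2-TZVP: in eight of ten or more of these steps the sum lay within 0.5 kcal/mol of the barrier at ωB97M-V/def2-TZVP; on a next step of the class allow for as much. Tried on this step: 8.6 kcal/mol expected, 8.5 kcal/mol found at ωB97M-V/def2-TZVP: off by 0.1 kcal/mol, inside the allowance.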